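Question: for the cycloaddition of `[CH2:1]=[CH:3]/[CH:9]=[CH:8]/Cl` to `CO[C:4]1=[CH:2]CCC1=O`, how high is the computed barrier, and what does it become when the level of theory is changed?

At the saddle point the reacting atoms C1, C3, C9, C8, C4 and C2 form a ring of six, and the arrangement is endo. The labelled equation is `Cl/[CH:8]=[CH:9]/[CH:3]=[CH2:1].CO[C:4]1=[CH:2]CCC1=O>>CO[C@:4]12C(=O)CC[C@H:2]1[CH2:1][CH:3]=[CH:9][C@H:8]2Cl`. The diene `Cl/[CH:8]=[CH:9]/[CH:3]=[CH2:1]` carries its chlorine on C8 and ends in the methylene carbon C1. In the ring ketone `CO[C:4]1=[CH:2]CCC1=O`, C4 bears the methoxy group and stands next to the carbonyl carbon, while C2 bears a hydrogen. Two bonds form: C1-C2 is a new bond, and C8-C4 is a new bond. Within the diene, C1-C3 drops to a single bond, C9-C8 drops to a single bond, and C3-C9 rises to a double bond. In the second partner, C2-C4 drops to a single bond. The product `CO[C@:4]12C(=O)CC[C@H:2]1[CH2:1][CH:3]=[CH:9][C@H:8]2Cl` holds a cyclohexene ring joined to the cyclopentanone ring along C2-C4.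

The saddle point and the minima on both sides were optimised at B3LYP-D3(BJ)/def2-SVP in the gas phase; each further level is a single point on those structures. Three things are open. How high does the saddle point lie at the level of its own geometry? What is left of the barrier when the dispersion term is taken away? What does the other basis set give?

A word on convention comes before any energy: what follows is electronic energy at B3LYP-D3(BJ)/def2-SVP in the gas phase wherever nothing else is named, with each barrier counted from the separated molecules. The optimisation level yields a 9.2 kcal/mol barrier in electronic energy above the separated molecules at B3LYP-D3(BJ)/def2-SVP in the gas phase. Beside it stands a reaction energy in electronic energy between the separate, relaxed molecules of the two sides at B3LYP-D3(BJ)/def2-SVP in the gas phase that comes to -35.9 kcal/mol.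

Next, the same basis set with the dispersion term removed. The single points yield a 22.0 kcal/mol barrier in electronic energy above the separated molecules at B3LYP/def2-SVP//B3LYP-D3(BJ)/def2-SVP in the gas phase. For the term itself, at B3LYP-D3(BJ)/def2-SVP, in electronic energy, the D3(BJ) dispersion term lowers the barrier, counted from the separated molecules, by 12.8 kcal/mol. For the whole step the same single points give a reaction energy in electronic energy between the separate, relaxed molecules of the two sides at B3LYP/def2-SVP//B3LYP-D3(BJ)/def2-SVP in the gas phase that comes to -23.5 kcal/mol.

Then the other basis set, with the dispersion term kept. Here the calculation finds a 15.2 kcal/mol barrier in electronic energy above the separated molecules at B3LYP-D3(BJ)/def2-TZVP//B3LYP-D3(BJ)/def2-SVP in the gas phase. The step as a whole has a reaction energy in electronic energy between the separate, relaxed molecules of the two sides at B3LYP-D3(BJ)/def2-TZVP//B3LYP-D3(BJ)/def2-SVP in the gas phase that comes to -26.2 kcal/mol. As for the shift, going from B3LYP-D3(BJ)/def2-SVP to B3LYP-D3(BJ)/def2-TZVP//B3LYP-D3(BJ)/def2-SVP, in electronic energy in the gas phase, raises the barrier, counted from the separated molecules, by 6.0 kcal/mol. Outside that comparison, ωB97M-V/def2-TZVP, which benchmarks usually find more accurate, gives this step a barrier of 19.3 kcal/mol and a reaction energy of -36.1 kcal/mol on the same geometries.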